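Question: for the step below, how high is the barrier, how long are the two forming bonds at the transition state, and how far along the path does that transition state stand?

The forecaster saw the structures, the bonds that change, the level and the medium. It saw no number of the calculation. The step as drawn is `COC[N:6]=[N+:9]=[N-:1].COC[C:4]#[CH:3]>>COC[n:6]1[n:9][n:1][c:4](COC)[cH:3]1`. The step drawn here, read from left to right, is a 1,3-dipolar cycloaddition of an azide to an alkyne. Partner A is `COC[N:6]=[N+:9]=[N-:1]`, which bears N1, N6 and N9, and partner B is `[CH:3]#[C:4]COC`, which bears C3 and C4.

In partner A the chain of three nitrogens runs N6, N9, N1. N6 bears the methoxymethyl group, N9 carries the positive formal charge, and N1 is the terminal nitrogen with the negative formal charge. In partner B the terminal carbon C3 bears its hydrogen, and C4 bears the second methoxymethyl group. Two bonds form as drawn: N6-C3 and N1-C4. The product holds a five-membered ring of three nitrogens and two carbons.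

The forecaster reasoned that neither partner carried a strongly activating group. It thought the methoxymethyl groups only weakly withdrawing and unable to conjugate with the reacting pi systems. It judged the pair essentially unactivated, and it expected a slow thermal step with a barrier to match. The forecaster thought the methoxymethyl group on C4 would slightly obstruct the approach of N1. It expected N1-C4 to be somewhat longer than N6-C3 at the saddle point. The forecaster reasoned that ring formation would make the step strongly exothermic, so the transition state should sit early with both new bonds still long.

Here the level is ωB97M-V/def2-TZVP//B3LYP-D3(BJ)/def2-SVP in the gas phase, energies are told in electronic energy and a barrier is measured from the separated molecules, save where something else is named. Now the height of the climb. The calculation gives a 17.9 kcal/mol barrier at ωB97M-V/def2-TZVP//B3LYP-D3(BJ)/def2-SVP in the gas phase, in electronic energy, above the separated molecules. The blind forecast of 24.0 kcal/mol for the barrier in electronic energy above the separated molecules at ωB97M-V/def2-TZVP//B3LYP-D3(BJ)/def2-SVP in the gas phase turned out 6.1 kcal/mol too high. The step as a whole comes with a reaction energy of -75.8 kcal/mol at ωB97M-V/def2-TZVP//B3LYP-D3(BJ)/def2-SVP in the gas phase, in electronic energy, between the separate, relaxed molecules of the two sides.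

The orbitals of the partners come next, beginning with the HOMO of partner A at -7.3 eV at B3LYP-D3(BJ)/def2-SVP and the LUMO of partner A at -0.8 eV at B3LYP-D3(BJ)/def2-SVP. Beside them stand the HOMO of partner B at -7.4 eV at B3LYP-D3(BJ)/def2-SVP and the LUMO of partner B at 0.6 eV at B3LYP-D3(BJ)/def2-SVP. Of the two pairings of frontier orbitals, the gap from the HOMO of partner B to the LUMO of partner A at B3LYP-D3(BJ)/def2-SVP, 6.5 eV, is smaller than the gap from the HOMO of partner A to the LUMO of partner B at B3LYP-D3(BJ)/def2-SVP, 7.9 eV.

Then the geometry of the saddle point. The optimised structure has an N6-C3 distance of 2.17 Å at the transition state. The forecast of 2.15 Å for N6-C3 turned out 0.02 Å too short, which counts as a hit. Across the other new contact it has an N1-C4 distance of 2.20 Å. The forecast of 2.25 Å for N1-C4 turned out 0.05 Å too long, which counts as a hit. The path closes on an N6-C3 distance of 1.36 Å at the product end of the path and an N1-C4 distance of 1.37 Å.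

By bond order is meant the Wiberg bond order in the IAO basis, by charge the IAO charge, at B3LYP-D3(BJ)/def2-SVP. On the azide side the path opens with N6 with a charge of -0.32 e at the reactant end of the path and comes to N6 with a charge of -0.22 e at the transition state. At the alkyne end of that contact it opens with C3 with a charge of -0.22 e at the reactant end of the path and comes to C3 with a charge of -0.20 e at the transition state. Over the whole partners the saddle point has a net charge of 0.01 e on partner A at the transition state and a net charge of -0.01 e on partner B at the transition state.

The path has a single stage, and along the path N6-C3 and N1-C4 change together. How far have the new bonds come? The computed saddle point carries an N6-C3 bond order of 0.29 at the transition state and an N1-C4 bond order of 0.28. Inside the two partners it also has an N9-N1 bond order of 2.15 and a C3-C4 bond order of 2.53. N6-C3 stands at 23% of its change in bond order, and N1-C4 stands at 21% of its change in bond order. On average the two forming bonds stand at 22% of their change in bond order. The blind forecast that the transition state would be early holds: the transition state is early.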